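`C[N+:9](C)([CH2:1][C:4](CC#N)=[CH2:2])[O-:6]`

Notes to self, so I stop quoting one number as "the barrier". N9 carries two methyl groups and O6, and it is drawn with a formal plus charge, O6 with a formal minus. Also on N9 sits C1, a methylene group. Next to C1 stands C4, which bears a cyanomethyl group and a double bond to the terminal methylene C2.

The step as drawn: `C[N+:9](C)([CH2:1][C:4](CC#N)=[CH2:2])[O-:6]>>C[N:9](C)[O:6][CH2:2][C:4](CC#N)=[CH2:1]`

As drawn, from left to right, this step is a [2,3]-Meisenheimer rearrangement of an allylic amine oxide.

Reading both sides: C2-O6 forms and C1-N9 breaks. C4-C1 rises to a double bond and C2-C4 drops to a single bond. So the allyl unit ends up attached through its other end, with O6 now between N9 and C2.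

How high is the saddle point between these two structures? In which kind of energy is that height given, and from which zero is it counted? How far does the number move when the kind of energy changes, and how far when the starting point does?

Convention for these notes: energies are given in electronic energy at ωB97M-V/def2-TZVP//B3LYP-D3(BJ)/def2-SVP in the gas phase and a barrier is counted from the reactant at its lowest located minimum, unless something else is named. Start from the bare electronic energy: the saddle point stands at a 24.2 kcal/mol barrier in electronic energy above the reactant at its lowest located minimum at ωB97M-V/def2-TZVP//B3LYP-D3(BJ)/def2-SVP in the gas phase.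

Now the kinds of energy, one at a time. Next on the ladder is a 22.6 kcal/mol barrier in electronic energy with zero-point energy above the reactant at its lowest located minimum at ωB97M-V/def2-TZVP//B3LYP-D3(BJ)/def2-SVP in the gas phase. Enthalpy comes as a 22.6 kcal/mol barrier in enthalpy above the reactant at its lowest located minimum at ωB97M-V/def2-TZVP//B3LYP-D3(BJ)/def2-SVP in the gas phase.

The free energy of activation is the free-energy difference between the transition state and the reactant, the quantity that enters a rate expression. The harmonic treatment gives a 22.6 kcal/mol barrier in free energy (harmonic, 1 atm) above the reactant at its lowest located minimum at ωB97M-V/def2-TZVP//B3LYP-D3(BJ)/def2-SVP in the gas phase. The low-mode treatment brings a 22.5 kcal/mol barrier in free energy (low modes after Grimme, 1 atm) above the reactant at its lowest located minimum at ωB97M-V/def2-TZVP//B3LYP-D3(BJ)/def2-SVP in the gas phase. Changing the standard state gives a 22.6 kcal/mol barrier in free energy (harmonic, 1 M) above the reactant at its lowest located minimum at ωB97M-V/def2-TZVP//B3LYP-D3(BJ)/def2-SVP in the gas phase on the harmonic side and a 22.5 kcal/mol barrier in free energy (low modes after Grimme, 1 M) above the reactant at its lowest located minimum at ωB97M-V/def2-TZVP//B3LYP-D3(BJ)/def2-SVP in the gas phase on the low-mode side.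

The same comparison exists as a shift too. At B3LYP-D3(BJ)/def2-SVP in the gas phase, free energy (harmonic, 1 atm) in place of electronic energy lowers the barrier, counted from the reactant at its lowest located minimum, by 1.6 kcal/mol. At B3LYP-D3(BJ)/def2-SVP in the gas phase, free energy (low modes after Grimme, 1 atm) in place of electronic energy lowers the barrier, counted from the reactant at its lowest located minimum, by 1.7 kcal/mol.

Then the starting point. This is one molecule, so there is no pair of partners and no complex to choose between. Counted along the path itself, the climb is a 21.0 kcal/mol barrier in electronic energy above the minimum at the reactant end of the path at ωB97M-V/def2-TZVP//B3LYP-D3(BJ)/def2-SVP in the gas phase.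

Where does the step lead? The step has a reaction energy that comes to -14.3 kcal/mol in electronic energy between the minima at the two ends of the path at ωB97M-V/def2-TZVP//B3LYP-D3(BJ)/def2-SVP in the gas phase. It also has a reaction energy that comes to -17.5 kcal/mol in electronic energy between the minima at the two ends of the path at B3LYP-D3(BJ)/def2-SVP in the gas phase.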